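`C[C:7]#[N+:6][S-:9].c1coc([C:2]2=[CH:3]CCC2)n1>>C[C:7]1=[N:6][S:9][C@@H:3]2CCC[C@:2]12c1ncco1`

`FC(F)[C:7]#[N+:6][S-:9].c1coc([C:2]2=[CH:3]CCC2)n1>>FC(F)[C:7]1=[N:6][S:9][C@H:3]2CCC[C@@:2]12c1ncco1`

The two reactions drawn here belong to one class: read from left to right, each is a 1,3-dipolar cycloaddition of a nitrile sulfide to an alkene.

One change separates the two drawings: the methyl member has a methyl group on C7 of the nitrile sulfide, and the difluoromethyl member has a difluoromethyl group on that atom. Everything else is shared, so the rest of these notes covers both members. The nitrile sulfide is a three-atom chain, C7, N6 and S9, with C7-N6 drawn as a triple bond, a formal positive charge on N6 and a formal negative charge on S9. The alkene is a cyclopentene, a five-membered carbon ring with its double bond between C2 and C3. C3 carries one hydrogen. C2 carries an oxazole ring, attached through the ring carbon between that ring's oxygen and nitrogen.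

Two bonds form: C7-C2 and S9-C3. The two ends of the nitrile sulfide thus attach to the two alkene carbons. C2-C3 drops to a single bond, and C7-N6 is drawn as a double bond in the product. No bond is drawn as breaking, and the formal charges are gone from the product.

The varied group sits directly on C7, an atom that gains a bond. Each product is a bicycle: a new five-membered ring of C7, N6, S9, C3 and C2 is fused to the carbon ring along C2-C3. C2 now has four carbon neighbours, one of them in the oxazole ring, and C7 still bears the varied group.

Gaps of 1.0 kcal/mol or less are left uncalled; the kind of energy and the medium stay the same throughout: electronic energy, in the gas phase; the energies at both levels rest on the geometries optimised at B3LYP-D3(BJ)/def2-SVP; the two barriers have the same kind of zero: the separated molecules.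

The methyl member's barrier stands at 8.7 kcal/mol and the difluoromethyl member's at 6.0 kcal/mol at M06-2X/def2-TZVP: the difluoromethyl member has the lower barrier, by 2.7 kcal/mol.

The methyl member comes to a barrier of 6.6 kcal/mol at ωB97M-V/def2-TZVP, the difluoromethyl member to one of 3.8 kcal/mol; between the two lies a gap of 2.8 kcal/mol, the difluoromethyl member being the lower.

From M06-2X/def2-TZVP to ωB97M-V/def2-TZVP the methyl member's barrier moves by -2.1 kcal/mol and the difluoromethyl member's by -2.2 kcal/mol; the gap between the two, counted as the difluoromethyl member's barrier less the methyl member's, changes from -2.7 kcal/mol to -2.8 kcal/mol, by 0.1 kcal/mol.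

Taking the counted pairs of the class together, 1,039 pairs of 586 reactions, a gap moves by 0.3 kcal/mol in the median where a barrier moves by 1.3 kcal/mol (sizes alone), and by 0.5 kcal/mol or less in eight pairs of ten; among the 696 pairs with a called gap at M06-2X/def2-TZVP the order is the same at ωB97M-V/def2-TZVP for 641, the other way round for none and too close to call for 55; the count takes in this pair too.

As for a further pair of this class, the gap at M06-2X/def2-TZVP carries over to ωB97M-V/def2-TZVP as it is, within 0.5 kcal/mol in eight cases of ten; a barrier by itself moves by 1.3 kcal/mol in the median, at least twice as far as a gap (0.3 kcal/mol); these numbers leave aside how near either level comes to the truth.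

Worked on this pair: a move of 0.1 kcal/mol, within the allowance of 0.5 kcal/mol; the order of the two holds, with the difluoromethyl member the lower at M06-2X/def2-TZVP as at ωB97M-V/def2-TZVP.

How often such an estimate holds was counted on some computed cases of the class; for further cases it may hold less often.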